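`CC(C)[C:9]#[N+:8][O-:2].CO[C:1]#[CH:3]`

To make: C9-C3 and O2-C1, on `CC(C)[C:9]#[N+:8][O-:2].CO[C:1]#[CH:3]>>CO[c:1]1[o:2][n:8][c:9](C(C)C)[cH:3]1`. The step drawn here, read from left to right, is a 1,3-dipolar cycloaddition of a nitrile oxide to an alkyne. Left side, two molecules. One is the nitrile oxide, a chain of C9, N8 and O2: C9 triple-bonded to N8, N8 single-bonded to O2, with a formal plus on N8 and a formal minus on O2. C9 also carries an isopropyl group. The other is methoxyacetylene: C1 and C3 joined by a triple bond, a methoxy group on C1, one hydrogen on C3. Right side, one molecule with no formal charges, a five-membered ring running C1, O2, N8, C9, C3 and back to C1. The new bond C9-C3 joins the nitrile oxide carbon to the hydrogen-bearing alkyne carbon; the new bond O2-C1 joins the nitrile oxide oxygen to the methoxy-bearing alkyne carbon. No bond between heavy atoms is gone on the product side. Written with alternating bonds, the ring has C9-N8 and C3-C1 as double bonds, where the left side has triple bonds. C1 now has two oxygens on it, O2 in the ring and the methoxy oxygen outside it. C3 lies between C9 and C1 and has the one hydrogen on the ring. Reaction energies are differences between the separate, relaxed molecules of the two sides; all energies are electronic energies in the gas phase; the geometries come from B3LYP-D3(BJ)/def2-SVP and stay the same at both levels. The reaction energy of this step is -90.9 kcal/mol at B3LYP-D3(BJ)/def2-SVP, -94.6 kcal/mol at ωB97M-V/def2-TZVP, a shift of -3.7 kcal/mol. Over 231 counted steps of this class, the shift has a median of -3.5 kcal/mol, eight of ten from -4.5 kcal/mol to -2.6 kcal/mol; among those counted, this step lies inside that span. As to a further step of the class, take 3.5 kcal/mol off its reaction energy at B3LYP-D3(BJ)/def2-SVP to estimate the one at ωB97M-V/def2-TZVP, usually to within 1.0 kcal/mol (how far that span reaches from its median); it is the shift's spread that the margin measures: how near either level comes to the true value is another matter. On this step: -90.9 kcal/mol less 3.5 kcal/mol gives -94.4 kcal/mol, against -94.6 kcal/mol at ωB97M-V/def2-TZVP; the difference, 0.2 kcal/mol, is inside the margin.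

How often such an estimate holds was counted on some computed cases of the class; for further cases it may hold less often.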